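What can be read off the drawings before any energy is asked for? In `COC(=O)[N-:3][N+:9](C)=[CH2:6]` the anionic nitrogen N3 carries a methyl carbamate group, and its neighbour N9, formally positive, carries a methyl group and is doubly bonded to the methylene carbon C6. In `C[Se][CH:4]=[CH2:5]` the carbon C4 bears a methylselanyl group, while C5 is an unsubstituted methylene end. The product `COC(=O)[N:3]1[N:9](C)[CH2:6][C@@H:4]([Se]C)[CH2:5]1` is a five-membered ring, so two bonds have to be made. C6-C4 forms, and N3-C5 forms. In the drawings C6-N9 drops to a single bond, and C4-C5 drops to a single bond as well. The selenium group ends up on the ring carbon next to C6. The saddle point located for this step has the exo shape.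

Which geometries carry the numbers? The saddle point and the minima on both sides were optimised at B3LYP-D3(BJ)/def2-SVP in the gas phase; every other level is a single point on those structures. A sceptic then wants the convention fixed before reading any energy: unless something else is named, an energy here is an electronic energy at B3LYP-D3(BJ)/def2-SVP in the gas phase, and a barrier is counted from the separated molecules.

How high is the barrier at the geometry's own level, and what do the other levels make of the same structures? Computed across all three, the barrier in electronic energy above the separated molecules in the gas phase, always with the saddle point and the minima on both sides as optimised at B3LYP-D3(BJ)/def2-SVP, comes to 2.7 kcal/mol at B3LYP-D3(BJ)/def2-SVP, 2.7 kcal/mol at B3LYP-D3(BJ)/6-31G(d) and 1.4 kcal/mol at PBE0-D3(BJ)/def2-SVP.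

What about the energy of the ring closure as a whole? At the geometry's own level the step has a reaction energy of -48.3 kcal/mol in electronic energy between the separate, relaxed molecules of the two sides at B3LYP-D3(BJ)/def2-SVP in the gas phase. With the other basis set the single points yield a reaction energy of -48.6 kcal/mol in electronic energy between the separate, relaxed molecules of the two sides at B3LYP-D3(BJ)/6-31G(d)//B3LYP-D3(BJ)/def2-SVP in the gas phase. The remaining level returns a reaction energy of -57.4 kcal/mol in electronic energy between the separate, relaxed molecules of the two sides at PBE0-D3(BJ)/def2-SVP//B3LYP-D3(BJ)/def2-SVP in the gas phase.

How large is each shift of the barrier against the geometry's own level? Taking the levels in the same order, going from B3LYP-D3(BJ)/def2-SVP to B3LYP-D3(BJ)/6-31G(d)//B3LYP-D3(BJ)/def2-SVP, in electronic energy in the gas phase, moves the barrier, counted from the separated molecules, by 0.0 kcal/mol, which counts as about the same. For the last level, going from B3LYP-D3(BJ)/def2-SVP to PBE0-D3(BJ)/def2-SVP//B3LYP-D3(BJ)/def2-SVP, in electronic energy in the gas phase, lowers the barrier, counted from the separated molecules, by 1.3 kcal/mol.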